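In `C[S@+:4]([CH2:3][C:1](C1OCCO1)=[CH2:8])[CH2-:9]>>C[S:4][CH2:9][CH2:8][C:1](C1OCCO1)=[CH2:3]`, sulfur S4 bears a methyl group, the carbanionic methylene C9 and the methylene C3. C3 is bonded to C1, and C1 carries a dioxolane ring and the terminal methylene C8 through a double bond. Sulfur is drawn with a positive charge and C9 with a negative one, while the product is neutral throughout. As drawn, from left to right, this step is a [2,3]-sigmatropic rearrangement of an allylic sulfonium or ammonium ylide. The new bond C8-C9 forms and C3-S4 breaks. C1-C8 drops to a single bond and C1-C3 rises to a double bond. At the transition state the reacting atoms form a ring of five atoms.

The forecaster reasoned that the unstabilized ylide carbon would be very reactive and that the barrier would be low. It thought the compact ring would be well preorganized. The forecaster argued that the stored charge separation would be the main driving force. It reasoned that a carbon-carbon bond gained for an allylic carbon-sulfur bond would be a strongly favourable trade. The reaction should therefore lie deep downhill in energy.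

How high the saddle point lies depends on the convention of the count. What follows is electronic energy at ωB97M-V/def2-TZVP on geometries from B3LYP-D3(BJ)/def2-SVP in the gas phase, with each barrier counted from the reactant at its lowest located minimum, wherever nothing else is named. The climb to the saddle point comes out as a barrier of 8.4 kcal/mol at ωB97M-V/def2-TZVP//B3LYP-D3(BJ)/def2-SVP in the gas phase, in electronic energy, above the reactant at its lowest located minimum. The blind forecast of 12.0 kcal/mol for the barrier in electronic energy above the reactant at its lowest located minimum at ωB97M-V/def2-TZVP//B3LYP-D3(BJ)/def2-SVP in the gas phase proved 3.6 kcal/mol too high.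

The other kinds of energy start from this bare electronic value. With zero-point energy the step has a barrier of 7.5 kcal/mol at ωB97M-V/def2-TZVP//B3LYP-D3(BJ)/def2-SVP in the gas phase, in electronic energy with zero-point energy, above the reactant at its lowest located minimum. Enthalpy brings a barrier of 7.3 kcal/mol at ωB97M-V/def2-TZVP//B3LYP-D3(BJ)/def2-SVP in the gas phase, in enthalpy, above the reactant at its lowest located minimum. The free energy of activation is the Gibbs free-energy difference between the transition state and the reactant, the quantity that enters the rate constant of the step. For free energy the calculation reports a barrier of 7.2 kcal/mol at ωB97M-V/def2-TZVP//B3LYP-D3(BJ)/def2-SVP in the gas phase, in free energy (harmonic, 1 atm), above the reactant at its lowest located minimum. A change of standard state gives a barrier of 7.2 kcal/mol at ωB97M-V/def2-TZVP//B3LYP-D3(BJ)/def2-SVP in the gas phase, in free energy (harmonic, 1 M), above the reactant at its lowest located minimum. The treatment of low modes yields a barrier of 7.7 kcal/mol at ωB97M-V/def2-TZVP//B3LYP-D3(BJ)/def2-SVP in the gas phase, in free energy (low modes after Grimme, 1 atm), above the reactant at its lowest located minimum. At the other standard state the same treatment gives a barrier of 7.7 kcal/mol at ωB97M-V/def2-TZVP//B3LYP-D3(BJ)/def2-SVP in the gas phase, in free energy (low modes after Grimme, 1 M), above the reactant at its lowest located minimum.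

The count can also start elsewhere. Along the path itself the step has a barrier of 7.0 kcal/mol at ωB97M-V/def2-TZVP//B3LYP-D3(BJ)/def2-SVP in the gas phase, in electronic energy, above the minimum at the reactant end of the path.

What remains is where the step leads. The reaction has a reaction energy of -52.2 kcal/mol at ωB97M-V/def2-TZVP//B3LYP-D3(BJ)/def2-SVP in the gas phase, in electronic energy, between the reactant and the product, each at its lowest located minimum. The blind forecast of -48.0 kcal/mol for the reaction energy in electronic energy between the reactant and the product, each at its lowest located minimum at ωB97M-V/def2-TZVP//B3LYP-D3(BJ)/def2-SVP in the gas phase proved 4.2 kcal/mol too high. The path shows a reaction energy of -53.5 kcal/mol at ωB97M-V/def2-TZVP//B3LYP-D3(BJ)/def2-SVP in the gas phase, in electronic energy, between the minima at the two ends of the path. The same path also has a reaction energy of -56.7 kcal/mol at B3LYP-D3(BJ)/def2-SVP in the gas phase, in electronic energy, between the minima at the two ends of the path.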